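`CO[C@@H:5]1[C:4](=O)[CH:6]=[C:3]1CC(C)C>>CO/[CH:5]=[C:3](/CC(C)C)[CH:6]=[C:4]=O`

`CO[C@@H:5]1[C:4](=O)[CH:6]=[C:3]1c1ccc(Cl)cc1>>CO/[CH:5]=[C:3](/c1ccc(Cl)cc1)[CH:6]=[C:4]=O`

One class holds both reactions shown: taken from left to right as drawn, either one is an electrocyclic ring opening of a cyclobutenone to a vinylketene.

In the isobutyl member and the 4-chlorophenyl member alike, the left-hand side is a four-membered carbon ring made up of C3, C4, C5 and C6. C3 and C6 share the ring double bond, C4 is the carbonyl carbon, and C5 bears a methoxy group and one hydrogen. The right-hand side of each is an open chain running C5, C3, C6, C4, with the methoxy group at one end and the ketene oxygen at the other. The changes are the same in both reactions. C4-C5 breaks, and this opens the ring. C3-C5 rises to a double bond, C4-C6 rises to a double bond, and C6-C3 drops to a single bond. C5 is a stereocentre on the left-hand side and an alkene carbon on the right-hand side. The one group changed is the group on C3: isobutyl in the isobutyl member, 4-chlorophenyl in the 4-chlorophenyl member. On both sides it stands directly on C3, an atom whose bonds change, and C3 is bonded to C5, one end of the broken bond.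

The four numbers rest on the structures optimised at B3LYP-D3(BJ)/def2-SVP, on which the harmonic frequencies are computed at the same level; both reaction energies are defined alike: the difference between the reactant and the product, each at its lowest located minimum, with the left-hand side subtracted; the level B3LYP-D3(BJ)/def2-SVP and the gas phase are common to the four reaction energies; lower means further towards the negative; at 1.0 kcal/mol or less apart, two reaction energies are too close to call; in the free energies the temperature is 298.15 K and each molecule is an ideal gas at 1 atm.

In electronic energy the isobutyl member shows a reaction energy of -4.8 kcal/mol, the 4-chlorophenyl member one of -3.4 kcal/mol: a difference of 1.4 kcal/mol, and the isobutyl member lies lower.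

The isobutyl member's reaction energy in free energy amounts to -7.0 kcal/mol, the 4-chlorophenyl member's to -5.8 kcal/mol, so that the isobutyl member lies 1.2 kcal/mol lower.

Run the 4-chlorophenyl member's reaction forwards and the isobutyl member's backwards, on paper: the energy of that exchange is the 4-chlorophenyl member's reaction energy less the isobutyl member's.

Between electronic energy and free energy the shifts in reaction energy are -2.2 kcal/mol for the isobutyl member, -2.4 kcal/mol for the 4-chlorophenyl member; the difference between the two changes by 0.2 kcal/mol, from +1.4 kcal/mol to +1.2 kcal/mol.

Within the class (275 counted pairs from 256 reactions), one reaction energy shifts by 2.0 kcal/mol and a pair's difference by 0.5 kcal/mol (median sizes); in eight pairs out of ten the difference changes by 1.0 kcal/mol at most; for the 198 pairs that can be ranked in electronic energy, the ranking in free energy is the same in 188, reversed in none and too close to call in 10; this pair is part of that count.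

If a further pair from the class is to be judged, no correction is applied: the difference in electronic energy is taken over in free energy, and eight times out of ten that misses by 1.0 kcal/mol or less; of the 198 ranked pairs the ranking survives in 188; for a single reaction energy the median shift is 2.0 kcal/mol, two times the difference's 0.5 kcal/mol or more; the 1.0 kcal/mol reflects how the differences scatter, not how accurate the harmonic treatment is.

The rule, applied to this pair, misses by 0.2 kcal/mol, within the 1.0 kcal/mol allowed; the isobutyl member stays the lower member, in electronic energy and in free energy.

How often such an estimate holds was counted on some computed cases of the class; for further cases it may hold less often.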